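Question: how high is the barrier of the step `CC(=O)[C:7]#[N+:8][O-:1].C[C:4](C(F)(F)F)=[CH2:6]>>CC(=O)[C:7]1=[N:8][O:1][C@@:4](C)(C(F)(F)F)[CH2:6]1`, and how does the number vary with the level of theory?

In `CC(=O)[C:7]#[N+:8][O-:1]` an acetyl group sits on C7, the carbon end of the chain C7, N8, O1, with the formal positive charge on N8 and the negative one on O1. In `[CH2:6]=[C:4](C)C(F)(F)F` C4 carries a methyl group and a trifluoromethyl group, while C6 is a methylene end. C7-C6 and O1-C4 are the two new bonds, C6-C4 drops to a single bond and C7-N8 drops to a double bond. The product `CC(=O)C1=NO[C@@](C)(C(F)(F)F)C1` has a five-membered ring.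

The step drawn here, read from left to right, is a 1,3-dipolar cycloaddition of a nitrile oxide to an alkene.

From the structures the forecaster reasoned that the acetyl group would stabilise the dipole and lower its accepting orbital, which would speed addition to an electron-rich alkene. The trifluoromethyl group on C4 was expected to make this alkene electron-poor, so the pairing should be mismatched, and the methyl group on C4 should make up only part of that. C4 should also become a fully substituted centre in the transition state, and the forecaster argued that O1-C4 would then form after C7-C6. Together these effects should make the barrier somewhat higher than for a simple terminal alkene. For the reaction energy the forecaster reasoned that one carbon-carbon pi bond and one pi bond of the dipole would be traded for two new sigma bonds and a ring. It expected the acetyl group to keep its conjugation with the remaining carbon-nitrogen double bond, so little should be lost there. It judged the step strongly exothermic.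

What follows is electronic energy at ωB97M-V/def2-TZVP on geometries from B3LYP-D3(BJ)/def2-SVP in the gas phase wherever nothing else is named, with each barrier counted from the separated molecules.

The calculation arrives at a barrier in electronic energy above the separated molecules at ωB97M-V/def2-TZVP//B3LYP-D3(BJ)/def2-SVP in the gas phase that comes to 9.6 kcal/mol. On the height of this climb, the blind forecast of 13.5 kcal/mol for the barrier in electronic energy above the separated molecules at ωB97M-V/def2-TZVP//B3LYP-D3(BJ)/def2-SVP in the gas phase lies 3.9 kcal/mol over the calculated value.

The whole step comes with a reaction energy of -55.8 kcal/mol in electronic energy between the separate, relaxed molecules of the two sides at ωB97M-V/def2-TZVP//B3LYP-D3(BJ)/def2-SVP in the gas phase. The blind forecast of -46.0 kcal/mol for the reaction energy in electronic energy between the separate, relaxed molecules of the two sides at ωB97M-V/def2-TZVP//B3LYP-D3(BJ)/def2-SVP in the gas phase lies 9.8 kcal/mol over the calculated value.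

Turning to the level of theory, with the saddle point and the minima on both sides kept as optimised at B3LYP-D3(BJ)/def2-SVP, the barrier in electronic energy above the separated molecules in the gas phase comes to 5.0 kcal/mol at B3LYP-D3(BJ)/def2-SVP, 10.2 kcal/mol at B3LYP/6-31G(d), 8.0 kcal/mol at B3LYP-D3(BJ)/def2-TZVP, 10.2 kcal/mol at ωB97X-D/6-311+G(d,p) and 9.6 kcal/mol at ωB97M-V/def2-TZVP. Each of the other levels can also be read as a shift from the level of the geometry. Set against B3LYP-D3(BJ)/def2-SVP, B3LYP/6-31G(d)//B3LYP-D3(BJ)/def2-SVP raises the barrier, counted from the separated molecules, by 5.2 kcal/mol, both in electronic energy in the gas phase. Then, set against B3LYP-D3(BJ)/def2-SVP, B3LYP-D3(BJ)/def2-TZVP//B3LYP-D3(BJ)/def2-SVP raises the barrier, counted from the separated molecules, by 3.0 kcal/mol, both in electronic energy in the gas phase. Likewise, set against B3LYP-D3(BJ)/def2-SVP, ωB97X-D/6-311+G(d,p)//B3LYP-D3(BJ)/def2-SVP raises the barrier, counted from the separated molecules, by 5.2 kcal/mol, both in electronic energy in the gas phase.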